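`[H]/N=[C:8](\[N:6]=[C:1](N)N)[O:9]N`

The ring in which the bonds change holds four atoms at the saddle point, C1, N6, C8 and O9, and it belongs to this step: `[H]/N=[C:8](\[N:6]=[C:1](N)N)[O:9]N>>N=[C:8]=[N:6][C:1](N)(N)[O:9]N`. In this step, as in every member of its class, a carbon-oxygen bond forms, a carbon-oxygen bond breaks, a carbon-nitrogen single bond becomes a double bond and a carbon-nitrogen double bond becomes a single bond; the members are steps that start from one molecule, all from a public data set and recomputed here. In the steps of one class the same bonds change and the same ones share an atom; the members have at most 9 non-hydrogen atoms. The reactant has no ring as drawn. Its central nitrogen, N6, links two carbons: a single bond joins it to C8 and a double bond joins it to C1. C8 carries three neighbours: N6, O9 and a nitrogen with one hydrogen, held by a double bond. C1 also has three neighbours: N6 and two amino groups. O9 stands between C8 and the nitrogen of an amino group, through two single bonds. C1 and O9 are joined through N6 and C8 in the reactant, with no direct bond between them. In the step, C1-O9 forms as a new bond and C8-O9 breaks. C1-N6 drops to a single bond, and C8-N6 rises to a double bond. The product has C8 between two double bonds, to N6 and to the nitrogen with its hydrogen, and C1 with four single bonds, to N6, O9 and the two amino groups. Both barriers count from the minimum at the reactant end of the path, at B3LYP-D3(BJ)/def2-SVP in the gas phase, with geometries and harmonic frequencies of that level; in this class one molecule passes through the saddle point. A barrier with zero-point energy is the electronic barrier plus the change in the energy that vibrations retain at absolute zero. With zero-point energy the barrier of this step reads 47.8 kcal/mol, in electronic energy 50.1 kcal/mol: they differ by the correction, -2.3 kcal/mol. 66 steps counted for the class: a median correction of -2.2 kcal/mol, four in five between -2.8 kcal/mol and -1.3 kcal/mol; this step's correction lies inside that range. Taking 2.2 kcal/mol off the electronic barrier of each of these steps gave the one with zero-point energy to within 0.9 kcal/mol in at least four cases in five: the margin to keep. 50.1 kcal/mol less 2.2 kcal/mol leaves 47.9 kcal/mol; computed: 47.8 kcal/mol; the gap, 0.1 kcal/mol, lies inside the margin.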